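`C/[C:4](c1cccc(C#N)c1)=[S+:2]\[O-:5].N#C[C:3]#[C:7]C#N`

One group differs between these two reactions: the aryl group on C4, 3-cyanophenyl in one member and pentafluorophenyl in the other. Everything else stays put.

I write out the 3-cyanophenyl reaction: `C/[C:4](c1cccc(C#N)c1)=[S+:2]\[O-:5].N#C[C:3]#[C:7]C#N>>C[C@@:4]1(c2cccc(C#N)c2)[S:2][O:5][C:7](C#N)=[C:3]1C#N`. And the pentafluorophenyl reaction: `C/[C:4](c1c(F)c(F)c(F)c(F)c1F)=[S+:2]\[O-:5].N#C[C:3]#[C:7]C#N>>C[C@@:4]1(c2c(F)c(F)c(F)c(F)c2F)[S:2][O:5][C:7](C#N)=[C:3]1C#N`.

I read the left side. C4 carries a methyl group and the aryl group, and it is doubly bonded to S2. S2 has a formal positive charge and O5 a formal negative charge. The partner is the same in both members, `N#C[C:3]#[C:7]C#N`, with one cyano group on C3 and one on C7.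

Now the right side. C4-C3 forms. O5-C7 forms. C4-S2 drops to a single bond, and C3-C7 goes from triple to double. I count the new ring: C4, S2, O5, C7, C3. Five atoms.

Where does the change sit? On C4 itself, an atom that gains a bond. In the 3-cyanophenyl group a single cyano group stands on the ring, two ring bonds from the carbon attached to C4. In the pentafluorophenyl group all five free ring positions carry fluorine.

I now have three questions. How high is each barrier? What do the two new bonds look like at each transition state? Where does each member end?

Barrier next. Energies are given in electronic energy at ωB97M-V/def2-TZVP//B3LYP-D3(BJ)/def2-SVP in the gas phase, unless something else is named, and a barrier is counted from the separated molecules. In the calculation, going from the pentafluorophenyl member to the 3-cyanophenyl member lowers the barrier in electronic energy above the separated molecules at ωB97M-V/def2-TZVP//B3LYP-D3(BJ)/def2-SVP in the gas phase by 1.4 kcal/mol, from 18.1 kcal/mol to 16.7 kcal/mol.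

Now I look at each transition state. I start with C4-C3, the new bond at the atom that carries the changed group. Then I go to O5-C7, the new bond that closes the ring. Bond orders are Wiberg bond orders in the IAO basis, at B3LYP-D3(BJ)/def2-SVP. The two members are about the same in the C4-C3 distance, the O5-C7 distance, the share of its change in bond order that C4-C3 has made and the share of its change in bond order that O5-C7 has made, all at the transition state. As for the place on the path, the transition state is early in both members.

Now the end of the step. Each member arrives at its closed ring, and in the calculation the reaction energy in electronic energy between the separate, relaxed molecules of the two sides at ωB97M-V/def2-TZVP//B3LYP-D3(BJ)/def2-SVP in the gas phase for the pentafluorophenyl member, -48.0 kcal/mol, is higher than that for the 3-cyanophenyl member, -49.6 kcal/mol.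

I turn to the level that supplied the geometries. There the barrier in electronic energy above the separated molecules at B3LYP-D3(BJ)/def2-SVP in the gas phase for the pentafluorophenyl member, 8.8 kcal/mol, and that for the 3-cyanophenyl member, 8.1 kcal/mol, are about the same.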